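Start with the drawing, `C/[N:4]=[CH:6]\N[O:5][C:9](N)=O>>C[N:4]([C:9](N)=O)[CH:6]1N[O:5]1`, and look at which groups sit on the reacting atoms. A class here gathers steps in which the same bonds change; in this step a carbon-nitrogen bond forms, a carbon-oxygen bond forms, a carbon-oxygen bond breaks and a carbon-nitrogen double bond becomes a single bond; its fellow members are steps that start from one molecule, from a public data set, recomputed here. In the steps of one class the same bonds change and the same ones share an atom; the members have at most 9 non-hydrogen atoms. What sits on N4? A methyl group, and a double bond joins it to C6. And C6? It carries one hydrogen and a nitrogen with a hydrogen of its own, and that nitrogen is bonded to O5. O5 links on to C9, a carbonyl carbon that also bears an amino group. You are looking at an open chain with a carbamoyl group at its oxygen end. Which bonds change? C9-O5 breaks and C9-N4 forms, and the carbamoyl group ends up on N4. C6-O5 forms as well, and C6-N4 drops to a single bond. What do the reacting atoms make at the saddle point? N4, C6, O5 and C9 form a ring of four atoms there. And the product? Its new feature is a three-membered ring of C6, O5 and the nitrogen between them. C6 in that ring bears its hydrogen and N4, and N4, outside the ring, bears the methyl group, C6 and the carbamoyl group. Both barriers count from the minimum at the reactant end of the path, at B3LYP-D3(BJ)/def2-SVP in the gas phase, with geometries and harmonic frequencies of that level; in this class one molecule passes through the saddle point. No vibration is ever at rest; what all of them keep at absolute zero is the zero-point energy, and its change enters the barrier. This step's barrier is 78.7 kcal/mol in electronic energy and 77.4 kcal/mol with zero-point energy: a correction of -1.3 kcal/mol. Over 64 counted steps of the class: a median correction of -2.2 kcal/mol, -3.2 kcal/mol to -1.3 kcal/mol for four in five; this step's correction lies at the upper end of that range. The rule to carry over: electronic barrier less 2.2 kcal/mol gives the barrier with zero-point energy, within 1.0 kcal/mol for at least four in five counted steps. Applied here the rule yields 76.5 kcal/mol, the calculation 77.4 kcal/mol; that leaves 0.9 kcal/mol, which is inside the margin.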